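What happens in this step, and what do I allow for on the barrier of a next step like it?

Start from the groups at the reacting atoms, as the reaction is drawn: `C[C:4](=[CH:7]/[CH:1]=[CH2:11])/[CH:10]=[CH:6]\[CH3:9]>>C[C:4](/[CH:7]=[CH:1]\[CH3:11])=[CH:10]/[CH:6]=[CH2:9]`. C9 is the carbon of a methyl group on C6, and H9 is one of its three hydrogens. C11 is a methylene end on C1, with two hydrogens. As drawn, from left to right, this step is a [1,7]-sigmatropic hydrogen shift.

The reactant is an open chain of seven carbons, running C9, C6, C10, C4, C7, C1, C11, with a further methyl group as a branch on C4, the middle atom of the chain. Three double bonds alternate with single bonds along it: C11 to C1, C7 to C4, and C10 to C6. C6, C10, C7 and C1 each bear one hydrogen, and C4 bears the branch and no hydrogen. The molecule holds carbon and hydrogen alone and carries no formal charge.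

In this step H9-C9 breaks and H9-C11 forms. Along the chain every bond between those two end atoms changes as well. At the C11 end, C1-C11 drops to a single bond and C7-C1 rises to a double bond. In the middle, C4-C7 drops to a single bond and C10-C4 rises to a double bond. At the C9 end, C6-C10 drops to a single bond and C9-C6 rises to a double bond. The product carries the former H9 on C11, now a methyl carbon, and C9 is now a methylene end; with the labels set aside, its structure is the reactant's own.

Geometries from B3LYP-D3(BJ)/def2-SVP; on them electronic energies in the gas phase, barriers from the reactant at its lowest located minimum. 23.1 kcal/mol at B3LYP/def2-SVP, 21.0 kcal/mol at B3LYP-D3(BJ)/def2-SVP: this step's barrier moves by -2.1 kcal/mol between the two. Eight of ten of the 151 steps of its class computed alike show a move between -5.0 kcal/mol and -0.9 kcal/mol, with a median of -2.3 kcal/mol: this step lies inside that span. What to allow for on a next step of this class computed alike: 2.7 kcal/mol around the barrier at B3LYP/def2-SVP with the class's median added, as in eight of ten or more of these steps. For this step too the sum came within the allowance: 20.8 kcal/mol, 0.2 kcal/mol from its barrier at B3LYP-D3(BJ)/def2-SVP.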